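`COc1ccccc1[C:9]1=[CH:2][CH2:8][O:7][S@@:1](=O)[CH2:3]1>>COc1ccccc1[C:9]([CH:2]=[CH2:8])=[CH2:3].O=[S:1]=[O:7]`

`O=[S@@:1]1[CH2:3][CH:9]=[CH:2][CH2:8][O:7]1>>O=[S:1]=[O:7].[CH2:3]=[CH:9][CH:2]=[CH2:8]`

Taken from left to right as drawn, the one reaction is a retro-hetero-Diels-Alder loss of sulfur dioxide from a sultine to a diene and so is the other.

One change separates the two structures: C9 carries a 2-methoxyphenyl group in the 2-methoxyphenyl member and a hydrogen atom in the hydrogen member. Each left-hand side is one molecule, a six-membered sultine ring running S1, O7, C8, C2, C9, C3 and back to S1, with a double bond between C9 and C2 and an unlabelled oxygen doubly bonded to S1. Each right-hand side is two molecules: sulfur dioxide, made up of S1, O7 and the unlabelled oxygen, and the diene, a four-carbon chain running C3, C9, C2, C8. The bond changes are the same in both members. C3-S1 breaks and C8-O7 breaks. C3-C9 rises to a double bond, C2-C8 rises to a double bond and O7-S1 rises to a double bond. C9-C2 drops to a single bond. The changed group sits directly on C9, an atom whose bonds change, on both sides: on a ring carbon of the sultine on the left, on an inner carbon of the diene on the right. There it stands next to C3 and C2, and further off from S1, C8 and O7. Within the 2-methoxyphenyl group, the methoxy substituent occupies the benzene ring position next to the carbon bonded to C9.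

Lower means further towards the negative; at 1.0 kcal/mol or less apart, two reaction energies are too close to call; neither kind of energy has structures of its own: structures and harmonic frequencies are those of B3LYP-D3(BJ)/def2-SVP; for both members the reaction energy is taken between the separate, relaxed molecules of the two sides, right-hand side less left-hand side; the level B3LYP-D3(BJ)/def2-SVP and the gas phase are common to the four reaction energies; in the free energies the temperature is 298.15 K and each molecule is an ideal gas at 1 atm; both reactions split one molecule into two; the entropy gained with the new free motion enters only the free energy, with a minus sign.

Taken in electronic energy, the reaction energy is 17.7 kcal/mol in the 2-methoxyphenyl member's case and 14.4 kcal/mol in the hydrogen member's, so that the hydrogen member lies 3.3 kcal/mol lower.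

For the reaction energy in free energy the calculation returns 1.1 kcal/mol for the 2-methoxyphenyl member and -1.6 kcal/mol for the hydrogen member: a difference of 2.7 kcal/mol, and the hydrogen member lies lower.

The difference, the hydrogen member's reaction energy less the 2-methoxyphenyl member's, is what a formal exchange would cost or give: the hydrogen member's reaction forwards together with the 2-methoxyphenyl member's backwards.

On going from electronic energy to free energy the reaction energy of the 2-methoxyphenyl member shifts by -16.6 kcal/mol, the one of the hydrogen member by -16.0 kcal/mol; the difference between the two changes by 0.6 kcal/mol, from -3.3 kcal/mol to -2.7 kcal/mol.

Within the class (240 counted pairs from 221 reactions), a reaction energy shifts by 16.3 kcal/mol in the median, a difference by 0.4 kcal/mol (sizes only); eight in ten differences change by 0.7 kcal/mol at most; a lower member can be named in electronic energy in 132 pairs: in free energy the same member is lower in 121, the other in none, and the call is too close in 11; this pair was itself counted.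

If a further pair from the class is to be judged, the difference in free energy can be put equal to the one in electronic energy, a rule that is off by 0.7 kcal/mol or less eight times out of ten; the ranking is kept in 121 of 132 ranked pairs; single reaction energies are shifted at least twice as much, 16.3 kcal/mol against 0.4 kcal/mol in the median; the 0.7 kcal/mol reflects how the differences scatter, not how accurate the harmonic treatment is.

The rule, applied to this pair, misses by 0.6 kcal/mol, within the 0.7 kcal/mol allowed; in electronic energy as in free energy, the lower reaction energy belongs to the hydrogen member.

How often such an estimate holds was counted on some computed cases of the class; for further cases it may hold less often.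

Oxidised sulfur needs a larger basis than def2-SVP. On the same geometries the more reliable ωB97M-V/def2-TZVP gives electronic reaction energies of +11.1 kcal/mol for the 2-methoxyphenyl member and +8.8 kcal/mol for the hydrogen member. In free energy that makes -5.5 kcal/mol for the 2-methoxyphenyl member, which is downhill, not uphill.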